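Nothing gets made or broken here. Every bond on the left of the step is there on the right, and every stereocentre stays as drawn. I draw it once. `C[C@H](C[C@@H]1CC[C@H]([C@@H:4](C)[C:6](=O)[N:2]2[CH2:5][CH2:3][N:8]([CH2:7][C@H]3CCCO3)[CH2:1][CH2:9]2)O1)n1cc(C#Cc2ccccc2)nn1` I read the moving part off the labels: C5-C3-N8-C1-C9-N2, a ring of four carbons and two nitrogens, with N2 bonded back to C5. N2 carries C6, a carbonyl carbon, and C6 leads on to the branched C4. N8 carries C7, a methylene leading to a tetrahydrofuran ring. Beyond C4 lie a second tetrahydrofuran ring and a triazole bearing a phenylethynyl group. What happens here is a piperazine ring leaving its chair. I pin down the ends of the motion. In the chair, C7 on N8 is equatorial. The two minima are a chair and a boat-like form. All my figures have a single origin. The source of energies and coordinates is a neural network potential named OrbMol v2.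

The forecaster read the ring as holding two different nitrogens: N2, nearly flat with its lone pair delocalised into the carbonyl at C6, and N8, a pyramidal amine whose C7 began equatorial. The flat amide nitrogen already flattened an end of the chair and softened the torsions around it, which the forecaster took to lower the cost of leaving the chair a little compared with cyclohexane. Against that stood the eclipsing of C5-C3 and C1-C9 in the transition region, the main cost, though eclipsing about carbon-nitrogen bonds was cheaper than about carbon-carbon bonds and N8 had a lone pair in place of a substituent, and the forecaster therefore put the barrier a little below the carbocyclic value. Amide planarity was taken to survive, as twisting about N2-C6 cost far more, and the strain of the branched C4 against C5 and C9 was thought to change only modestly. C7 was pictured staying pseudo-equatorial in the twist form, clear of a flagpole clash, with N8 relaxing mildly. The twist-boat was placed above the chair for the torsional strain it kept, with perhaps slight relief from dispersion contacts between the side chains.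

Now I read the calculation. Gas-phase electronic energy is meant, measured from the first minimum, except where stated. The step needs a barrier of 8.9 kcal/mol in electronic energy and a barrier of 8.9 kcal/mol in free energy at 298 K, Grimme's treatment of low modes. The path was followed from one initial conformer. For the barrier in electronic energy the guess came to 9.5 kcal/mol, 0.6 kcal/mol too high.

How does the ring pucker along the way? At the transition state the ring's puckering amplitude comes to 0.62 Å; it is 0.56 Å in the chair and 0.73 Å in the boat-like form. What does N8 do? The total of the bond angles around N8 goes from about 330° in the chair to 332° in the transition structure and to about 335° in the boat-like form. And the amide at N2? The departure from flat about C6-N2 measures about 0° at the saddle point.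

Where does the step end? Counted from the start, the final form is 7.2 kcal/mol higher in electronic energy. In free energy at 298 K the end lies at 6.6 kcal/mol against the start. For the end minus the start in electronic energy the guess was 5.5 kcal/mol, 1.7 kcal/mol too low. The remaining figure is 1.7 kcal/mol in electronic energy for the reverse step. The potential imitates ωB97M-V with def2-TZVPD. My ledger stops with the ring in this form. The inverted chair lies beyond this step and was not computed.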